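The step is drawn as `CC[C:7](CC=O)([CH2:3]C)[Se@@:5](C)=[O:2]>>CC/[C:7](CC=O)=[CH:3]/C.C[Se:5][OH:2]`. As drawn, from left to right, this step is a selenoxide syn elimination.

What sits on the reacting atoms? C7 has four partners: Se5, C3, an ethyl group and a methylene group that carries an aldehyde group. Se5 holds a methyl group beside C7 and is drawn with a double bond to O2. C3 carries a methyl group, H3 and one further hydrogen.

Which bonds change, and between which atoms? H3 passes from C3 to O2: H3-C3 breaks and H3-O2 forms. C7-Se5 breaks in the same step, and C3-C7 rises to a double bond. The link between selenium and oxygen is drawn double on the left and single on the right.

What are the two molecules on the right? One is an alkene, with the ethyl group and the aldehyde-bearing methylene group on C7, and a methyl group and a hydrogen on C3. In the other, Se5 stands between a methyl group and O2, and H3 ends the chain on O2.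

Each barrier stands above the reactant at its lowest located minimum; all barriers rest on electronic energies from B3LYP-D3(BJ)/def2-SVP; no structure was relaxed in a solvent model: each such model acts on the gas-phase geometries as they are.

For this step a barrier of 19.2 kcal/mol in a conductor-like polarizable continuum model of acetonitrile stands beside one of 18.9 kcal/mol in the SMD (solvation model based on density) continuum model of acetonitrile; that makes a shift of -0.3 kcal/mol.

In the class as counted, 148 steps, the shift of the barrier has -0.4 kcal/mol as its median and -0.7 kcal/mol to -0.1 kcal/mol as the span of eight in ten; this step, itself not counted, lies within that span.

For a further step that belongs to this class, the barrier in the SMD model of acetonitrile is estimated as the one in the conductor-like model of acetonitrile less 0.4 kcal/mol; the margin on that is 0.3 kcal/mol (so far does the span reach from its median); the margin tells how well the one model's barrier can stand in for the other's, nothing on either model's accuracy; at 0.3 kcal/mol the margin is over half of the median's 0.4 kcal/mol: the rule says which way the barrier shifts rather than how far.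

For the step at hand, 19.2 kcal/mol less 0.4 kcal/mol gives 18.8 kcal/mol; in the SMD model of acetonitrile the calculation finds 18.9 kcal/mol, and that leaves 0.1 kcal/mol, inside the margin; without the 0.4 kcal/mol of the rule the gap is 0.3 kcal/mol. On the same geometries the more reliable ωB97M-V/def2-TZVP puts this step's gas-phase barrier 8.3 kcal/mol higher than B3LYP-D3(BJ)/def2-SVP does.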